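`O=[N+]([O-])c1cccc([N:8]=[N+:9]=[N-:5])c1.C1[CH:2]=[CH:3]1`

The ring in which the bonds change has five atoms: N8, N9 and N5 of the azide, with C2 and C3 of the cyclopropene. The whole reaction, with these labels on its atoms, is `O=[N+]([O-])c1cccc([N:8]=[N+:9]=[N-:5])c1.C1[CH:2]=[CH:3]1>>O=[N+]([O-])c1cccc([N:8]2[N:9]=[N:5][C@H:3]3C[C@@H:2]23)c1`.

The azide, `[N-:5]=[N+:9]=[N:8]c1cccc([N+](=O)[O-])c1`, is a chain of three nitrogens attached to a benzene ring. N8 is the nitrogen bonded to that ring, N9 is the central nitrogen, with a formal positive charge, and N5 is the terminal nitrogen, with a formal negative charge. As drawn, double bonds link N8 to N9 and N9 to N5. The benzene ring has a second substituent, a nitro group, meta to the carbon that bears N8. The aryl ring on N8 is the one group on the azide chain; N9 and N5 carry no substituent.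

The other molecule, `[CH:3]1=[CH:2]C1`, is a three-membered carbon ring. C2 and C3 are its two alkene carbons, joined by the double bond, and each bears one hydrogen. The third ring atom is a methylene group bonded to both of them, and the molecule has no other substituent.

N8-C2 forms and N5-C3 forms, and in the same step N8-N9 drops to a single bond and C2-C3 drops to a single bond. The product, `O=[N+]([O-])c1cccc([N:8]2[N:9]=[N:5][C@H:3]3C[C@H:2]32)c1`, has a five-membered ring made of N8, N9, N5, C3 and C2, with a double bond between N9 and N5 and no formal charge on any of the three nitrogens. This ring shares C2 and C3 with a three-membered ring, which the methylene group completes. The aryl ring stays on N8, with its nitro group still meta, and C2 and C3 each keep their hydrogen.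

For this reaction's class there is a card, counted over 52 reactions that we computed ourselves; as drawn, each is a 1,3-dipolar cycloaddition of an azide to an alkene, and each has a path that joins its two ends; all of them pair an azide with a cyclopropene. The level is ωB97M-V/def2-TZVP//B3LYP-D3(BJ)/def2-SVP in the gas phase, the energies are electronic, and a barrier counts from the separated molecules. From 13.7 kcal/mol to 15.8 kcal/mol run the middle eight tenths of the card's barriers; the median of all is 14.8 kcal/mol. Tried on its own members, each left out in turn, the median of the others misses the calculated barrier by 0.9 kcal/mol on the mean; 90% of these estimates lie within two kcal/mol. This reaction's own estimate, made without it, is 14.8 kcal/mol. The calculation gives a barrier of 14.3 kcal/mol. Against the card's middle eight tenths this barrier lies inside the span. The estimate came out 0.5 kcal/mol too high, a miss about as large as the card's mean error of 0.9 kcal/mol. At the saddle point, for N8-C2 eight of ten of the card's reactions have 2.21 Å to 2.31 Å, the card estimates 2.25 Å, and the calculation gives 2.27 Å; for N5-C3 eight of ten of the card's reactions have 2.19 Å to 2.26 Å, the card estimates 2.23 Å, and the calculation gives 2.21 Å. Judged by how far the bond changes have come, the transition state is early.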